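Let us begin with what the drawings tell you. In `C[C:8](=[C:3]=O)C(C)C`, C3 carries a doubly bound oxygen and a double bond to C8, and C8 in turn bears a methyl group and an isopropyl group. In `[O:5]=[CH:6]C(F)(F)F`, C6 bears a hydrogen and the trifluoromethyl group, and it is double-bonded to O5. What comes out? The product is `CC(C)[C@:8]1(C)[C:3](=O)[O:5][C@H:6]1C(F)(F)F`, and it holds a four-membered ring. Go round that ring and you pass C8, C3, O5 and C6, with the methyl and isopropyl groups still on C8, the trifluoromethyl group still on C6, and the carbonyl oxygen still on C3.

Now you can name the changes. C8-C6 forms, and C3-O5 forms. C8-C3 drops to a single bond, and C6-O5 drops to a single bond. Both new bonds join one partner to the other, and these two are the ones to watch.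

What is open? How high is the barrier? Where on the path does the transition state lie? Which of the two new bonds has come further there, and do they change together or one after the other? And how many stages does the path have?

Before we set out, a word on the numbers you are about to see. Unless something else is named, an energy here is an electronic energy at B3LYP-D3(BJ)/def2-SVP in the gas phase, and a barrier is counted from the complex of the two partners. Bond orders are Wiberg bond orders in the IAO basis and charges are IAO charges.

Start at the reactant end and look at the two distances between the partners, C8-C6 and C3-O5. In the calculation, 3% into the stretch of the path in which the bonds change, the electronic energy at B3LYP-D3(BJ)/def2-SVP in the gas phase stands at 9.1 kcal/mol above the complex of the two partners; C8-C6 is 2.48 Å long (bond order 0.11), C3-O5 is 2.69 Å long (0.03).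

Now turn to the top of the climb. Where does it lie? The transition state comes at 43% of the stretch of the path in which the bonds change, and judged by how far the bond changes have come, the transition state is early. How high is it? For the height, the calculation has a barrier in electronic energy above the complex of the two partners at B3LYP-D3(BJ)/def2-SVP in the gas phase that comes to 25.0 kcal/mol, set beside a barrier in electronic energy above the complex of the two partners at ωB97M-V/def2-TZVP//B3LYP-D3(BJ)/def2-SVP in the gas phase that comes to 24.0 kcal/mol. Which of the two new bonds has come further at that point? At the transition state, C8-C6 is further along than C3-O5.

Keep your eye on the same two distances as you walk on toward the product end. Next along the path, 50% into the stretch of the path in which the bonds change, the electronic energy at B3LYP-D3(BJ)/def2-SVP in the gas phase stands at 23.0 kcal/mol above the complex of the two partners; C8-C6 is 1.85 Å long (bond order 0.63), C3-O5 is 2.11 Å long (0.32).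

So do the two new bonds change together or one after the other? Take them one at a time. C8-C6 is half changed at 42% of the stretch of the path in which the bonds change, and C3-O5 is half changed at 62% of that stretch.

That leaves the last question, the number of stages. Over the whole walk from one end to the other, the path runs in one stage.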